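Two starting structures: `C=[C:6]([C:10]#N)/[C:1](O)=[N:3]/C` for the first reaction, then `C[C@H]1N[C@H]1[C@H:11]1C[NH:9]1` for the second.

The first reaction's molecule is acyclic and has eight heavy atoms: five carbons, two nitrogens and one oxygen. Its branch point is C6, which carries a methylene end through a double bond, a cyano group through C10, and C1. C1 bears a hydroxyl group and a double bond to N3, and N3 in turn carries a methyl group. C10 is tied to the cyano nitrogen by a triple bond. Counted off the drawing, the molecule has six bonds to hydrogen: two at the methylene end, three in the methyl group and one in the hydroxyl group. It has no ring and no formal charge.

The second reaction's molecule has seven heavy atoms, five carbons and two nitrogens, with two three-membered rings joined by one carbon-carbon single bond. Each ring is an aziridine, with two carbons and one nitrogen. One ring carries a methyl group on a carbon and a hydrogen on its unlabelled nitrogen. The other ring holds the labels: C11, a methylene carbon and N9. H11 sits on C11, and N9 has a hydrogen of its own. C11 thus has four neighbours: H11, N9, the methylene carbon and a carbon of the other ring. Ten bonds to hydrogen can be counted here: three in the methyl group, two at the methylene carbon, three on the remaining ring carbons, and two on the nitrogens. Every bond in the drawing is single, no atom bears a formal charge, and the configuration is marked at three ring carbons.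

The first reaction ends at `C=[C:6]=[C:1](O)[N:3](C)[C:10]#N`. The cyano group has changed its seat. C6-C10 breaks and N3-C10 forms, which carries C10 from C6 over to N3. C6 and N3 are no neighbours in the starting structure; C1 stands between them. At the transition state the reacting atoms form a ring of four atoms, and the labels of the drawing are four: C1, C6, C10 and N3. Two further bonds change their drawn order in the same step. C1-C6 rises to a double bond. C1-N3 drops to a single bond. At the end of the arrow C6 has double bonds on both sides, one to the methylene end and one to C1, and the three-carbon unit is an allene. N3 now has three single bonds, to C1, to the methyl group and to C10. C10 keeps its triple bond, so a cyano group that stood on carbon now stands on nitrogen. The hydroxyl group stays on C1, the six bonds to hydrogen are the same six, and the product has no ring and no formal charge.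

The second reaction ends at `C[C@H]1N[C@H]1[C-:11]1C[NH2+:9]1`. Here the atom on the move is H11. C11-H11 breaks and N9-H11 forms. C11 and N9 are bonded to each other in the three-membered ring, so H11 passes from one ring atom to its neighbour. The ring itself remains: C11, the methylene carbon and N9 are linked as they were, and the methyl-bearing ring is untouched. What is new is a pair of formal charges. C11 has three bonds and a minus charge. N9 has four bonds, two of them to hydrogen, and a plus charge. The two charges stand on adjacent atoms and cancel, leaving a neutral molecule. Ten bonds to hydrogen stand on this side too, and the drawing marks configuration at two ring carbons, with none marked at C11.

The two reactions are alike in their outline. In each, one bond forms and one bond breaks, and one molecule becomes an isomer of itself. Each holds five carbons and two nitrogens among its heavy atoms, and the first reaction's molecule adds one oxygen. Each starts neutral with no formal charge on any atom.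

They part in several other ways. The first reaction's molecule is acyclic with multiple bonds at both ends of the arrow, while the second reaction's has two rings and single bonds throughout. The first reaction moves a cyano group, two heavy atoms, between atoms joined through a third; the second moves one hydrogen between bonded neighbours. The first reaction's product has no formal charge, and the second's has a plus and a minus. The moving unit, read off the two arrows, is a cyano group in one reaction and a hydrogen in the other. Placed side by side, one or more of the bonds that form or break in the second reaction end at a hydrogen atom, in the first reaction none does; both start from one molecule and end as one; the two are paired because their electronic barriers lie within 5.0 kcal/mol, their heavy atoms within three, they share no molecule and are not of one class.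

Each barrier is counted from the minimum at the reactant end of the path; all stand at ωB97M-V/def2-TZVP on geometries from B3LYP-D3(BJ)/def2-SVP in the gas phase. Temperature 298.15 K; zero-point and thermal terms from a frequency calculation at B3LYP-D3(BJ)/def2-SVP.

The first reaction's barrier in kcal/mol: electronic energy 69.0; with zero-point energy 67.8; enthalpy 67.6; free energy (harmonic, 1 atm) 68.3; free energy (low modes after Grimme, 1 M) 68.0.

The barrier of the second reaction, kind by kind, in kcal/mol: 68.0 (electronic energy), 64.1 (with zero-point energy), 64.2 (enthalpy), 64.0 (free energy, harmonic, 1 atm), 64.0 (free energy, low modes after Grimme, 1 M).

From 1 atm to 1 M neither free-energy barrier moves: in each reaction one species becomes one saddle point. The low modes' treatment after Grimme moves the first reaction's barrier by -0.3 and the second's by 0.0 kcal/mol in the last step, apart from the standard state.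

In electronic energy the two barriers lie within 1.0 kcal/mol of each other; in free energy (low modes after Grimme, 1 M) the first reaction's is the higher by 4.0 kcal/mol. Zero-point energy gives +2.7, the step to enthalpy -0.3, the step to free energy +0.9 and the last step -0.3 kcal/mol to the first reaction's barrier less the second's: in sum +3.0 kcal/mol, from +1.0 kcal/mol in electronic energy to +4.0 kcal/mol in free energy (low modes after Grimme, 1 M); a plus raises the first reaction's barrier against the second's. No other step moves the gap as far as zero-point energy does; among pairs of this kind (a hydrogen at the changing bonds in one reaction alone; both from one molecule to one) drawn as this one is, computed alike, in which one step leads at all, it is that step in 74 of every 100. With zero-point energy the second reaction's barrier changes by -3.9 and the first reaction's by -1.2 kcal/mol: the lower step, by 2.7 kcal/mol, is the second reaction's.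

C11-H11 sits in the three-membered ring of the second reaction's molecule, on the carbon that also holds the link to the other ring. In the calculation, above 2,500 cm-1 the first reaction has six modes in the reactant and six at the saddle point, the second ten and nine; in both the first count equals the number of bonds to hydrogen atoms; the second reaction has one such mode fewer at its saddle point and one bond to hydrogen that breaks, C11-H11; the first reaction has none fewer and none that breaks.

Each drawing carries its methyl group through the arrow untouched; the first reaction's zero-point step has -0.1 from the modes above 2,500 cm-1 and -1.1 kcal/mol from all other modes together, the second's -4.6 and +0.7 kcal/mol: the part of the modes above 2,500 cm-1 is the lower in the second reaction, by 4.5 kcal/mol.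

For the pair of the cyano shift and the hydrogen shift, the zero-point step is the lower where a hydrogen is among the atoms whose bonds form or break, as in 79 of 100 pairs of this kind; here every pair of the kind is counted, whichever step leads, and only the two zero-point steps are compared. Stretches of bonds to hydrogen make up the modes above 2,500 cm-1; the second reaction's saddle point has one such stretch fewer than the reactant, that of the bond to hydrogen that breaks, and that stretch's zero-point energy comes off the barrier; of the 4.5 kcal/mol that the modes above 2,500 cm-1 put between the two zero-point steps, all other modes together take back 1.8 kcal/mol.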